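`N#Cc1ccc([C@@H:3]2[CH:1]=[CH:5][CH2:2][O:8][S@:6]2=O)cc1>>N#Cc1ccc(/[CH:3]=[CH:1]/[CH:5]=[CH2:2])cc1.O=[S:6]=[O:8]`

`COC[C@@H:3]1[CH:1]=[CH:5][CH2:2][O:8][S@:6]1=O>>COC/[CH:3]=[CH:1]/[CH:5]=[CH2:2].O=[S:6]=[O:8]`

The two reactions drawn here belong to one class: read from left to right, each is a retro-hetero-Diels-Alder loss of sulfur dioxide from a sultine to a diene.

Same in both: the ring and what happens to it. Each reactant is a six-membered ring running S6, O8, C2, C5, C1, C3 and back to S6, with a second oxygen on S6 outside the ring and a double bond between C1 and C5. Two ring bonds break in the one step, C3-S6 and C2-O8, and no bond forms between atoms that were unconnected. The remaining changes are within bonds already there: C3-C1 rises to a double bond, C5-C2 rises to a double bond, C1-C5 drops to a single bond, and O8-S6 rises to a double bond.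

The one changed group sits on C3, directly on a reacting atom. C3 is one end of the C3-S6 bond that breaks. In the 4-cyanophenyl member, C3 carries a benzene ring with a cyano group at the ring position opposite the attachment point. In the methoxymethyl member, C3 carries a methylene carbon, and that carbon bears a methoxy group.

Each member gives two products. One is sulfur dioxide, made of S6, O8 and the second oxygen. The other is an open-chain diene with its carbons in the order C3, C1, C5, C2, with the changed group still on C3 and a bare methylene end at C2.

No lower barrier is named where the two lie within 1.0 kcal/mol; the numbers compared are barriers at B3LYP-D3(BJ)/def2-SVP in the gas phase; a barrier means, for both members, the height above the reactant at its lowest located minimum; one set of geometries, from B3LYP-D3(BJ)/def2-SVP, serves both kinds of energy, and the harmonic frequencies come from there too; a free energy here means 298.15 K and an ideal gas at 1 atm for every molecule.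

The 4-cyanophenyl member comes to a barrier of 17.4 kcal/mol in electronic energy, the methoxymethyl member to one of 20.7 kcal/mol; the gap is 3.3 kcal/mol, and the lower barrier is the 4-cyanophenyl member's.

In free energy the calculation gives 15.6 kcal/mol for the 4-cyanophenyl member and 18.4 kcal/mol for the methoxymethyl member; the 4-cyanophenyl member's is the lower by 2.8 kcal/mol.

The change from electronic energy to free energy moves the 4-cyanophenyl member's barrier by -1.8 kcal/mol and the methoxymethyl member's by -2.3 kcal/mol; the gap between the two, counted as the methoxymethyl member's barrier less the 4-cyanophenyl member's, changes from +3.3 kcal/mol to +2.8 kcal/mol, by 0.5 kcal/mol.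

For the 289 pairs counted in this class, which 249 reactions make up, the sizes of the moves have these medians: 1.9 kcal/mol for a barrier, 0.3 kcal/mol for a gap; for eight of ten gaps the move is 0.6 kcal/mol or less; the order that is called in electronic energy, in 148 pairs, stands in free energy in 138, is turned round in none and is too close to call in 10; this pair is one of those counted.

Should a further pair of this class come up, take the gap in electronic energy as the estimate of the gap in free energy, usually to within 0.6 kcal/mol; a barrier by itself moves by 1.9 kcal/mol in the median, at least twice as far as a gap (0.3 kcal/mol); how true the harmonic treatment is lies outside these numbers.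

Worked on this pair: a move of 0.5 kcal/mol, within the allowance of 0.6 kcal/mol; the 4-cyanophenyl member has the lower barrier in electronic energy and in free energy alike: the order holds.

How often such an estimate holds was counted on some computed cases of the class; for further cases it may hold less often.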